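Question: for the loss of carbon monoxide from `[H]/N=C\C(=O)CC`, how close did a forecast made from the structures alone come to the computed barrier, to the lengths of the changing bonds and to the position of the transition state?

The forecaster could see the labelled reaction, `[H]/N=[CH:6]\[C:7](=[O:4])[CH2:8]C>>[O+:4]#[C-:7].[H]/N=[CH:6]\[CH2:8]C`, the list of bonds that change, and the level and medium that were asked for. It could see no energy, no geometry and no bond order. From the drawing anyone can read the following. The carbonyl carbon C7 stands between the imine carbon C6 and the methylene carbon C8. C8-C7 breaks and C7-C6 breaks, while C8-C6 forms, and C7 leaves with O4 as `[C-]#[O+]`. What remains is the imine `[H]/N=C\CC`. The three carbons are the reacting atoms, and at the transition state they form a ring of three atoms.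

The forecaster reasoned that both breaking bonds are ordinary strong single bonds. It reasoned that the new bond would form only once C6 and C8 had swung close to each other, so that the cost of bond breaking would be paid before the return from bond making came in. The forecaster thought that the imine group would give some help by spreading the developing partial bonds at C6, but it expected that this help would not change the demanding three-centre arrangement. The forecaster concluded that the barrier should be very high. For the geometry it expected the forming bond to be fairly well developed at the saddle point, and it expected the breaking bond from C8 to be stretched somewhat beyond that length. The forecaster argued that the compensating bond would come only deep into the path and that the products would not lie strongly below the reactant, so the transition state should be late.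

Now the calculation, geometry first. The optimised saddle point has a single imaginary frequency of 691i cm-1 and shows C8-C6 at 1.96 Å at the transition state, a contact that ends as C8-C6 at 1.51 Å at the product end of the path. The blind forecast of 1.95 Å for C8-C6 at the transition state was 0.01 Å too short, which counts as a hit. The migrating carbon's old bond starts as C8-C7 at 1.52 Å at the reactant end of the path, and the saddle point has C8-C7 at 2.17 Å at the transition state. On this second distance, the forecast of 2.15 Å for C8-C7 was 0.02 Å too short, which counts as a hit.

The energy needs its convention: the level is ωB97M-V/def2-TZVP//B3LYP-D3(BJ)/def2-SVP in the gas phase and the energies are given in electronic energy, unless something else is named; a barrier is counted from the minimum at the reactant end of the path. The climb to the three-membered arrangement comes out as a barrier of 78.1 kcal/mol in electronic energy above the minimum at the reactant end of the path at ωB97M-V/def2-TZVP//B3LYP-D3(BJ)/def2-SVP in the gas phase. The blind forecast of 72.0 kcal/mol for the barrier in electronic energy above the minimum at the reactant end of the path at ωB97M-V/def2-TZVP//B3LYP-D3(BJ)/def2-SVP in the gas phase was 6.1 kcal/mol too low.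

What is left is how far the three bonds have come at the saddle point. For this, charges are IAO charges and bond orders are Wiberg bond orders in the IAO basis, at B3LYP-D3(BJ)/def2-SVP. Bond by bond, C8-C7 stands at 69% of its change in bond order at the transition state, and C8-C6 stands at 41% of its change in bond order. The bond that ties C7 to the imine carbon is another matter: C7-C6 stands at -9% of its change in bond order. Over the set, on average the three forming and breaking bonds stand at 34% of their change in bond order. As to where the saddle point lies on the path, the blind forecast that the transition state would be late does not hold: the saddle point is early.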